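In the reactant `CC(=O)OCC[S:7][O:8][CH2:9][C:3]#[CH:5]`, S7 carries a two-carbon chain that ends in the oxygen of an acetate ester, and its other neighbour is O8. O8 leads on to the methylene carbon C9, and C9 stands next to an alkyne whose internal carbon is C3 and whose terminal carbon, C5, bears one hydrogen. The reaction as drawn is `CC(=O)OCC[S:7][O:8][CH2:9][C:3]#[CH:5]>>CC(=O)OCC[S@:7]([CH:5]=[C:3]=[CH2:9])=[O:8]`, and its product, without labels, is `C=C=C[S@](=O)CCOC(C)=O`. The step drawn here, read from left to right, is a [2,3]-sigmatropic rearrangement of a propargylic sulfenate to an allenyl sulfoxide.

Reactant and product are isomers: no atom enters or leaves, and no hydrogen changes its carbon. The five reacting atoms lie in an open chain in the reactant, running S7, O8, C9, C3, C5, and the ester and the two methylene groups that link it to sulfur stand outside this chain. None of their bonds changes between the two drawn structures. A single bond is made between the two ends of the chain and another is lost within it: C5-S7 forms, joining the terminal alkyne carbon to sulfur, and C9-O8 breaks, parting the methylene carbon from oxygen. In the same step, C3-C9 rises to a double bond, O8-S7 rises to a double bond, and C5-C3 drops from a triple to a double bond. At the saddle point the reacting atoms form a ring of five atoms. New in the product is an allene running from C5 through C3 to C9, attached to sulfur at C5, whose hydrogen stays in place, and ending in C9 with its two hydrogens. S7 now bears a double-bonded oxygen, C5 and the ester chain, and the product is drawn with a defined configuration at this sulfur.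

Barriers from the reactant at its lowest located minimum, in electronic energy, in the gas phase, on geometries optimised at B3LYP-D3(BJ)/def2-SVP. Between B3LYP/def2-SVP and B3LYP-D3(BJ)/def2-SVP this step's barrier moves by -3.7 kcal/mol: from 26.2 kcal/mol to 22.5 kcal/mol. Of its class 65 steps are computed alike: for them that move has a median of -2.3 kcal/mol, and eight of ten lie between -4.0 kcal/mol and -0.8 kcal/mol: this step lies inside that span. Add the class's median to a barrier at B3LYP/def2-SVP: in eight of ten or more of these steps the sum lay within 1.7 kcal/mol of the barrier at B3LYP-D3(BJ)/def2-SVP; on a next step of the class allow for as much. This step's own sum, 23.9 kcal/mol, misses its barrier at B3LYP-D3(BJ)/def2-SVP by 1.4 kcal/mol: within the allowance; with nothing added the two barriers lie 3.7 kcal/mol apart; this step is itself among the 65 steps counted.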